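In `C/[C:4](=[CH:1]/[C:3](C1CCCC1)=[O:7])[O:5][CH:2]=O>>C[C:4](/[CH:1]=[C:3](/C1CCCC1)[O:7][CH:2]=O)=[O:5]`, O7-C2 forms and O5-C2 breaks, and the formyl carbon C2 passes from O5 to O7. The reactant is an enol ester of formic acid. In it, C2 bears a hydrogen and a carbonyl oxygen and is attached through O5 to C4, one end of the carbon-carbon double bond between C4 and C1. C4 also bears a methyl group. C1 bears a hydrogen and is joined to C3, a ketone carbon whose carbonyl oxygen is O7. C3 also bears a cyclopentyl group. This group is a saturated ring of five carbon atoms. O5 and O7 stand at the two ends of the chain C4, C1, C3, with C1 as its central carbon: O5 is singly bonded to that chain and O7 doubly bonded. C4-O5 rises to a double bond, and C1-C4 drops to a single bond. C3-C1 rises to a double bond, and O7-C3 drops to a single bond. The product is an isomer of the reactant, in which C4 is the carbonyl carbon of an acetyl group on C1, and C3 is an enol carbon that bears the formyl group through O7.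

This reaction's class has a card (the numbers of one class's reactions, counted together), which rests on 38 reactions of our own computing; each is, as drawn, a 1,5-shift of an acyl group between the two oxygens of an enol ester of a 1,3-dicarbonyl compound; without exception they start from an enol formate, acetate or other ester formed at the acetyl group of a 1,3-diketone, or an enol acetate formed at the formyl group of a 3-oxoaldehyde; they have 9 to 13 non-hydrogen atoms in all. At ωB97M-V/def2-TZVP//B3LYP-D3(BJ)/def2-SVP in the gas phase, all energies are electronic; a barrier counts from the minimum at the reactant end of the path. The card's barriers: median 14.3 kcal/mol; eight in ten from 11.6 kcal/mol to 15.7 kcal/mol. On its own members, one left out at a time, the card's estimate errs by 1.5 kcal/mol on the mean and stays within two kcal/mol for 71% of them. The card's estimate for this reaction, made without it, comes to 14.4 kcal/mol. Calculated, this reaction's barrier is 10.1 kcal/mol. The range of eight in ten of the card's barriers has this one under its lower end. Estimate and calculation lie 4.3 kcal/mol apart, the estimate too high; on the mean the card errs by 1.5 kcal/mol, so this miss is the larger. At the saddle point, for O7-C2 eight of ten of the card's reactions have 1.67 Å to 1.77 Å, the card estimates 1.74 Å, and the calculation gives 1.68 Å; for O5-C2 eight of ten of the card's reactions have 1.67 Å to 1.78 Å, the card estimates 1.74 Å, and the calculation gives 1.66 Å.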